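We put the step on the board and read it from left to right: `[CH:9]#[N+:6][CH2-:7].CC(C)(C)O[C:2](C)=[CH2:3]>>CC(C)(C)O[C@@:2]1(C)[CH2:7][N:6]=[CH:9][CH2:3]1`.

The first thing the forecaster pictured was a three-atom dipole that would add across the double bond between C2 and C3. The forecaster pictured C7 as the carbanion end and C9 as the nitrilium carbon.

As drawn, from left to right, this step is a 1,3-dipolar cycloaddition of a nitrile ylide to an alkene.

Partner A is `[CH:9]#[N+:6][CH2-:7]`, which bears N6, C7 and C9, and partner B is `[CH2:3]=[C:2](C)OC(C)(C)C`, which bears C2 and C3.

Let us take our time over the drawing. In partner A, C9 bears one hydrogen and is triple-bonded to N6, and C7 is the methylene end on the other side of N6. In partner B, C2 carries a methyl and a tert-butoxy group, and C3 is a plain methylene end. Two bonds form, C9-C3 and C7-C2, while C3-C2 drops to a single bond and N6-C9 drops from a triple to a double bond. The drawn product holds a ring of five members.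

Now we follow the forecaster's route to the geometry. The forecaster reasoned that the alkoxy group would raise the occupied pi orbital of the alkene. It reasoned that this orbital would have its larger lobe on C3 and that the empty orbital of the dipole would sit on C9. The forecaster concluded that this pairing should pull C9-C3 ahead. The forecaster expected C7-C2 to trail because C2 would become a quaternary centre bearing a methyl and a tert-butoxy group.

The same mind then turned to the height of the pass. The forecaster argued that a reactive dipole and a strongly exothermic ring closure should keep the electronic barrier down. It reasoned that bringing two molecules together would add an entropy penalty on top of that in free energy. From long forming bonds and small distortion of both partners the forecaster inferred an early transition state.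

With all of that on the left of the board, we open the calculation at the saddle point.

The optimised structure has C9-C3 at 2.36 Å at the transition state, and the forecast of 2.15 Å for C9-C3 came out 0.21 Å too short. For scale, we write beside it C9-C3 at 1.51 Å at the product end of the path.

On the C2 side stands C7-C2 at 2.42 Å at the transition state, and the forecast of 2.45 Å for C7-C2 came out 0.03 Å too long, which counts as a hit. Its partner figure on our scale is C7-C2 at 1.56 Å at the product end of the path.

We take up another ruler for the next question: bond orders are Wiberg bond orders in the IAO basis and charges are IAO charges, at B3LYP-D3(BJ)/def2-SVP.

How far have the two new bonds come? The saddle point carries a bond order of 0.29 for C9-C3 at the transition state and a bond order of 0.25 for C7-C2. In the same structure we read a bond order of 1.60 for C3-C2 and a bond order of 1.44 for N6-C7. As a share of the whole change, C9-C3 has covered 28% of the way to its product bond order, and C7-C2 has covered 26% of the way to its product bond order. On average the two forming bonds stand at 27% of their change in bond order. At the transition state, C9-C3 and C7-C2 are about equally far along.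

As to the place of the saddle point along the path, the blind forecast that the transition state would be early holds: the transition state is early.

Let us trace the whole route next. The path has a single stage, and along the path C9-C3 and C7-C2 change together.

Charge moves on this route as well: partner A has given up 0.08 e of charge at the transition state, and partner B has taken up 0.08 e of charge at the transition state. At the nitrilium end we read -0.22 e on C9 at the reactant end of the path and then -0.11 e on C9 at the transition state.

That leaves the energies, and we fix our convention for them: the setting, unless another is named: free energy (low modes after Grimme, 1 M), ωB97M-V/def2-TZVP//B3LYP-D3(BJ)/def2-SVP, the gas phase, with a barrier measured from the separated molecules.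

What does it cost to distort the two molecules into their saddle-point shapes? The electronic distortion energy of partner A at B3LYP-D3(BJ)/def2-SVP in the gas phase, 13.6 kcal/mol, is larger than that of partner B, 9.2 kcal/mol. Against that cost stands an electronic interaction energy of -11.6 kcal/mol between the two distorted partners at the transition state at B3LYP-D3(BJ)/def2-SVP in the gas phase.

Next on the board comes a barrier of 11.3 kcal/mol in electronic energy above the separated molecules at B3LYP-D3(BJ)/def2-SVP in the gas phase.

The step as a whole carries a reaction energy that comes to -52.0 kcal/mol in free energy (low modes after Grimme, 1 M) between the separate, relaxed molecules of the two sides at ωB97M-V/def2-TZVP//B3LYP-D3(BJ)/def2-SVP in the gas phase.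

The height we came for is a barrier of 26.1 kcal/mol in free energy (low modes after Grimme, 1 M) above the separated molecules at ωB97M-V/def2-TZVP//B3LYP-D3(BJ)/def2-SVP in the gas phase. The blind forecast of 21.0 kcal/mol for the barrier in free energy (low modes after Grimme, 1 M) above the separated molecules at ωB97M-V/def2-TZVP//B3LYP-D3(BJ)/def2-SVP in the gas phase came out 5.1 kcal/mol too low.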